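Take the reaction as drawn, `CC[N+:1](=[CH2:2])[O-:4].C/[N:7]=[CH:3]/CC(F)(F)F>>CC[N:1]1[CH2:2][N:7](C)[C@@H:3](CC(F)(F)F)[O:4]1`, and start with the groups on and beside the reacting atoms. What do you see on the left-hand molecule? N1 carries an ethyl group and a formal positive charge, O4 carries a formal negative charge, and C2 is a methylene end, bearing two hydrogens and joined to N1 by a double bond. And on the right-hand molecule? N7 bears a methyl group and is joined to C3 by a double bond. C3 bears one hydrogen and a methylene group, and that methylene carries a trifluoromethyl group, so the fluorines stand on a carbon one atom removed from C3.

As drawn, from left to right, this step is a 1,3-dipolar cycloaddition of a nitrone to an imine.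

Which bonds have to change? Follow the labels and you find two new bonds. C2-N7 forms between the methylene end of the nitrone and the nitrogen of the imine. O4-C3 forms between the oxygen of the nitrone and the carbon of the imine. In the same step, C2-N1 drops to a single bond, and N7-C3 drops to a single bond as well. What do you have at the end? You have a neutral ring of five atoms, closed by those two new bonds, and the formal charges of N1 and O4 are gone. N1 now bears its ethyl group inside that ring, N7 bears its methyl group and three single bonds, and C3 has become a stereocentre, drawn with one configuration, with O4 and N7 as ring neighbours.

Electronic energies in the gas phase, barriers from the separated molecules; both levels on geometries from B3LYP-D3(BJ)/def2-SVP. The path computed for this step runs through the exo saddle point.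

This step's barrier reads 11.6 kcal/mol at B3LYP-D3(BJ)/def2-SVP and 16.4 kcal/mol at B3LYP-D3(BJ)/def2-TZVP, a move by +4.8 kcal/mol.

The class's own record, 47 steps computed alike: a median move of +5.0 kcal/mol, eight of ten from +4.0 kcal/mol to +6.0 kcal/mol: this step lies inside that span.

Add the class's median to a barrier at B3LYP-D3(BJ)/def2-SVP: in eight of ten or more of these steps the sum lay within 1.0 kcal/mol of the barrier at B3LYP-D3(BJ)/def2-TZVP; on a next step of the class allow for as much.

This step's own sum, 16.6 kcal/mol, misses its barrier at B3LYP-D3(BJ)/def2-TZVP by 0.2 kcal/mol: within the allowance; taken as it is, the barrier at B3LYP-D3(BJ)/def2-SVP misses that at B3LYP-D3(BJ)/def2-TZVP by 4.8 kcal/mol; this step is itself among the 47 steps counted.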